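Question: for the step `[c:2]1([Cl:6])nc2ccccc2cc1C(/C=C/c1c(cc(cc1)OC)OC)=O.c1(cc[c:8]([O-:7])cc1)F>>c1(c(/C=C/C(c2cc3c(n[c:2]2[O:7][c:8]2ccc(F)cc2)cccc3)=O)ccc(c1)OC)OC.[Cl-:6]`, how high is the barrier, and how long are the bonds C2-O7 and C2-Cl6 at the saddle point?

The forecaster reasoned that C2 should be strongly activated. It argued that the adjacent ring nitrogen could take up negative charge. It reasoned that the adjacent carbon with the enone carbonyl group could delocalise charge from the ring into the carbonyl oxygen. The forecaster judged that the bare anion would be reactive in the gas phase. It assumed that contacts with the substrate's polarised hydrogens and acyl region would stabilise the anion before any reaction. It concluded that the barrier would be the cost of partly giving up this stabilisation and of disturbing the aromatic ring. The forecaster expected any addition intermediate to be shallow at best, since chloride should leave well and the phenoxide should be a stabilised nucleophile. It reasoned that the ortho acyl group and the ring nitrogen would nevertheless keep the transition state near an addition structure with C2 pyramidalised. It pictured the forming C2-O7 bond as advanced but long. It expected C2-Cl6 to be stretched, since chloride should have begun to leave as charge accumulated in the ring.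

The change drawn is an attack of an anion at a halogen-bearing aromatic carbon. The substrate `c1([c:2]([Cl:6])nc2c(c1)cccc2)C(/C=C/c1ccc(OC)cc1OC)=O` carries Cl6 on C2, and the 4-fluorophenoxide `[O-:7][c:8]1ccc(F)cc1` carries its negative charge on O7. Two bonds change as drawn: C2-O7 forms and C2-Cl6 breaks. In the products O7 is bonded to both C2 and C8, and Cl6 has become the chloride ion `[Cl-]`.

Both energies and geometries are those of OrbMol v2, which is a neural network potential. Energies are gas-phase electronic energy, counted from the partners' complex.

What is the barrier? The calculation shows a barrier of 9.1 kcal/mol. The blind forecast of 11.0 kcal/mol for the barrier turned out 1.9 kcal/mol too high. The step as a whole has a reaction energy that comes to -28.9 kcal/mol from start to end of the path, where the products stay together as one complex. A single conformer and arrangement of the partners was followed, and a lower one is not ruled out.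

Now the bonds at the transition state. GFN2-xTB yielded the Wiberg bond orders and the charges. In both the reactant and the product C8-O7 is drawn as a single bond. The computed structure has C2-O7 with a bond order of 0.47 in the transition structure, C2-Cl6 with a bond order of 0.88 and C8-O7 with a bond order of 1.22. Between the two partners, the 4-fluorophenoxide has given up electron density at the saddle point, and the substrate has taken up electron density at the saddle point.

What remains are the lengths. The optimised product has C2-O7 of length 1.36 Å at the path's product end. The saddle point shows C2-O7 measuring 1.82 Å in the transition structure. The forecast of 1.90 Å for C2-O7 lay 0.08 Å too long. The breaking bond is the other length. The optimised reactant has C2-Cl6 measuring 1.75 Å at the path's reactant end, and the saddle point has C2-Cl6 measuring 1.81 Å at the saddle. The guess of 1.95 Å for C2-Cl6 ended up 0.14 Å too long. The potential was fitted to ωB97M-V in def2-TZVPD. One shift fitted to DFT on steps of this kind lowered the energy of the saddle point by three tenths of a kcal/mol.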